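The question is what path the step `C/[CH:4]=[N:6]\[C:7](N)(O)[NH2:2]>>C[C@@H:4](/[N:6]=[C:7](/N)O)[NH2:2]` takes, how high its barrier stands and where its transition state lies.

C4 is an imine carbon that carries a methyl group and a hydrogen and is doubly bound to N6. N6 links it to C7, a tetrahedral carbon that bears the amino nitrogen N2, a second amino group and a hydroxyl group. On the product side N2 sits on C4, and N6 is doubly bound to C7, which keeps its other amino group and its hydroxyl group. So N2-C4 forms, C7-N2 breaks, C4-N6 drops to a single bond and C7-N6 rises to a double bond. The reacting atoms N2, C7, N6 and C4 form a ring of four atoms at the transition state.

From the structures one would expect the lone pairs of the hydroxyl group and the second amino group to push N2 away from C7. The forecaster reasoned that N2 would leave C7 well ahead of its attack on C4, so that C7-N2 would change before N2-C4. The forecaster pictured a path in two stages: a heterolytic loosening of N2, then a swing over N6 and bond formation at C4. The transition state should sit central, with C7-N2 largely broken and N2-C4 still long. The forecaster judged that the small ring and the breaking of a carbon-nitrogen bond would be the main costs in the barrier.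

For the numbers that come, energies are given in electronic energy at B3LYP-D3(BJ)/def2-SVP in the gas phase, unless something else is named, and a barrier is counted from the minimum at the reactant end of the path. On the bonds, the bond orders are of Wiberg's kind, in the IAO basis and the charges are IAO charges. The atom to watch is N2: at 4% of the stretch of the path in which the bonds change the electronic energy at B3LYP-D3(BJ)/def2-SVP in the gas phase is 27.7 kcal/mol above the minimum at the reactant end of the path, with N2-C4 at 2.28 Å (bond order 0.08), C7-N2 at 1.51 Å (0.93).

Where does the transition state lie? The transition state comes at 41% of the stretch of the path in which the bonds change. The blind forecast that the transition state would be central does not hold: judged by how far the bond changes have come, the transition state is early.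

How high is the barrier? The calculation puts the climb at a 50.7 kcal/mol barrier in electronic energy above the minimum at the reactant end of the path at B3LYP-D3(BJ)/def2-SVP in the gas phase, next to a 51.1 kcal/mol barrier in electronic energy above the minimum at the reactant end of the path at ωB97M-V/def2-TZVP//B3LYP-D3(BJ)/def2-SVP in the gas phase. The blind forecast of 34.0 kcal/mol for the barrier in electronic energy above the minimum at the reactant end of the path at B3LYP-D3(BJ)/def2-SVP in the gas phase came out 16.7 kcal/mol too low.

Do N2-C4 and C7-N2 change together or one after the other? The blind forecast that C7-N2 would change before N2-C4 along the path does not hold: along the path N2-C4 changes before C7-N2. In numbers, N2-C4 reaches half of its change at 37% of the stretch of the path in which the bonds change, and C7-N2 reaches half of its change at 70% of that stretch. At the transition state, C7-N2 is less advanced than N2-C4. As for the shape of the path, the blind forecast that the path would run in two stages does not hold: the path has a single stage.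

The bond to look at now is C7-N2: at 98% of the stretch of the path in which the bonds change the electronic energy at B3LYP-D3(BJ)/def2-SVP in the gas phase is 26.6 kcal/mol above the minimum at the reactant end of the path, with N2-C4 at 1.50 Å (bond order 0.96), C7-N2 at 2.11 Å (0.13). The point at 98% of that stretch is not the path's end: its energy stands 48.5 kcal/mol above the minimum at the product end of the path. The calculation gives a reaction energy in electronic energy between the minima at the two ends of the path at B3LYP-D3(BJ)/def2-SVP in the gas phase that comes to -21.9 kcal/mol.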